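`Br[c:8]1o[cH:3][cH:2][cH:6]1.c1coc(C[CH:1]=[O:7])c1`

I start with the ring of six reacting atoms at the saddle point: C3, C2, C6, C8, O7 and C1. I read these atoms off the reaction as drawn: `Br[c:8]1o[cH:3][cH:2][cH:6]1.c1coc(C[CH:1]=[O:7])c1>>Br[C@@:8]12O[C@@H:3]([CH:2]=[CH:6]1)[C@@H:1](Cc1ccco1)[O:7]2`.

I take the left molecule. Its five-membered ring holds one oxygen. C8 carries the bromine and is bonded to that oxygen and to C6. C3 is bonded to the same oxygen. I take the right molecule. Its carbonyl group has C1 double-bonded to O7, and C1 is attached to a methylene group that carries a second five-membered ring with one oxygen.

Now I commit to the bond changes. C3-C1 forms. C8-O7 forms. C2-C6 rises to a double bond. C3-C2 drops to a single bond. C6-C8 drops to a single bond. C1-O7 drops to a single bond.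

As drawn, from left to right, this step is a hetero-Diels-Alder reaction of a diene with a heterodienophile.

Next I fix the structures. The saddle point and the minima on both sides were optimised at B3LYP-D3(BJ)/def2-SVP. This is an endo transition state. Every other level here is a single point on those structures. Two questions are open. What does each other level do to the barrier? How high is the barrier at each level? For everything that comes, energies are given in electronic energy at B3LYP-D3(BJ)/def2-SVP in the gas phase and a barrier is counted from the separated molecules, unless something else is named.

I begin with the shifts. I take B3LYP/def2-SVP. Set against B3LYP-D3(BJ)/def2-SVP, B3LYP/def2-SVP//B3LYP-D3(BJ)/def2-SVP raises the barrier, counted from the separated molecules, by 9.5 kcal/mol; both barriers are in electronic energy in the gas phase. Now I take PBE0-D3(BJ)/def2-TZVP. Set against B3LYP-D3(BJ)/def2-SVP, PBE0-D3(BJ)/def2-TZVP//B3LYP-D3(BJ)/def2-SVP lowers the barrier, counted from the separated molecules, by 1.2 kcal/mol; both barriers are in electronic energy in the gas phase.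

Now the barriers themselves. My reference is a barrier that comes to 20.4 kcal/mol in electronic energy above the separated molecules at B3LYP-D3(BJ)/def2-SVP in the gas phase. Beside it I set a barrier that comes to 29.9 kcal/mol in electronic energy above the separated molecules at B3LYP/def2-SVP//B3LYP-D3(BJ)/def2-SVP in the gas phase. Then I note a barrier that comes to 19.2 kcal/mol in electronic energy above the separated molecules at PBE0-D3(BJ)/def2-TZVP//B3LYP-D3(BJ)/def2-SVP in the gas phase.

One question remains. How do the two sides of the step stand against each other? I write down a reaction energy of 2.6 kcal/mol in electronic energy between the separate, relaxed molecules of the two sides at B3LYP-D3(BJ)/def2-SVP in the gas phase. Next I put down a reaction energy of 10.2 kcal/mol in electronic energy between the separate, relaxed molecules of the two sides at B3LYP/def2-SVP//B3LYP-D3(BJ)/def2-SVP in the gas phase. Then I note a reaction energy of -2.7 kcal/mol in electronic energy between the separate, relaxed molecules of the two sides at PBE0-D3(BJ)/def2-TZVP//B3LYP-D3(BJ)/def2-SVP in the gas phase.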